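What sits on the reacting atoms? The step as drawn is `[cH:2]1[cH:11][cH:1][n:3][n:10][cH:6]1.c1ccc(C[CH:4]=[CH2:7])cc1>>c1ccc(C[C@@H:4]2[C@H:6]3[CH:2]=[CH:11][C@H:1]([N:3]=[N:10]3)[CH2:7]2)cc1`. C1 and C6 are ring carbons of `[cH:2]1[cH:11][cH:1][n:3][n:10][cH:6]1`, each bearing one hydrogen and each joined to a ring nitrogen, C1 to N3 and C6 to N10. In `[CH2:7]=[CH:4]Cc1ccccc1`, C7 is the methylene end of the alkene, and C4 carries the benzyl group. The step drawn here, read from left to right, is a Diels-Alder reaction of an azine with an alkene. Two bonds form, C1-C7 and C6-C4. C7-C4 drops to a single bond, while N3-N10 and C2-C11 each rise to a double bond.

How high should the climb be? The forecaster reasoned that the electron-poor ring would act as the acceptor. It thought the benzyl group would give little orbital help. It expected the ring to give up its cyclic conjugation on the way to the saddle point, and it expected a barrier above that of an activated alkene or an open-chain diene.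

And the balance of the whole step? The forecaster reasoned that two new sigma bonds in place of two pi bonds would release energy. It expected the loss of the ring's conjugation to largely cancel that gain, and it judged the double bond between N3 and N10 to be a reasonably good one. It expected a net release of energy all the same.

Any number needs a convention first. The setting, unless another is named: electronic energy, ωB97M-V/def2-TZVP//B3LYP-D3(BJ)/def2-SVP, the gas phase, with a barrier measured from the separated molecules. The calculation finds a 24.6 kcal/mol barrier in electronic energy above the separated molecules at ωB97M-V/def2-TZVP//B3LYP-D3(BJ)/def2-SVP in the gas phase. The blind forecast of 30.0 kcal/mol for the barrier in electronic energy above the separated molecules at ωB97M-V/def2-TZVP//B3LYP-D3(BJ)/def2-SVP in the gas phase proved 5.4 kcal/mol too high.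

What happens once vibrations enter the count? Zero-point energy brings a 26.2 kcal/mol barrier in electronic energy with zero-point energy above the separated molecules at ωB97M-V/def2-TZVP//B3LYP-D3(BJ)/def2-SVP in the gas phase. The enthalpy of activation is the enthalpy of the saddle point minus that of the reactants, which adds thermal energy and a pressure-volume term to the electronic and zero-point energies. The saddle point then stands at a 25.4 kcal/mol barrier in enthalpy above the separated molecules at ωB97M-V/def2-TZVP//B3LYP-D3(BJ)/def2-SVP in the gas phase. Next comes a 39.7 kcal/mol barrier in free energy (harmonic, 1 atm) above the separated molecules at ωB97M-V/def2-TZVP//B3LYP-D3(BJ)/def2-SVP in the gas phase. Another treatment of the low modes gives a 40.1 kcal/mol barrier in free energy (low modes after Grimme, 1 atm) above the separated molecules at ωB97M-V/def2-TZVP//B3LYP-D3(BJ)/def2-SVP in the gas phase. Does the standard state matter? Changing it gives a 37.8 kcal/mol barrier in free energy (harmonic, 1 M) above the separated molecules at ωB97M-V/def2-TZVP//B3LYP-D3(BJ)/def2-SVP in the gas phase. The Grimme treatment at that standard state gives a 38.2 kcal/mol barrier in free energy (low modes after Grimme, 1 M) above the separated molecules at ωB97M-V/def2-TZVP//B3LYP-D3(BJ)/def2-SVP in the gas phase.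

Where does the count begin? The two partners also form a complex, and from it the calculation arrives at a 29.1 kcal/mol barrier in electronic energy above the complex of the two partners at ωB97M-V/def2-TZVP//B3LYP-D3(BJ)/def2-SVP in the gas phase. The same starting point yields a 32.4 kcal/mol barrier in free energy (low modes after Grimme, 1 atm) above the complex of the two partners at ωB97M-V/def2-TZVP//B3LYP-D3(BJ)/def2-SVP in the gas phase. How far apart do the two zeros lie? Counted from the complex of the two partners the barrier in electronic energy at B3LYP-D3(BJ)/def2-SVP in the gas phase is 6.5 kcal/mol higher than counted from the separated molecules. One caution: in a basis of this size each partner borrows the other's basis functions once the two are close, which lowers the complex and the transition state by a few kcal/mol against the separated molecules (basis-set superposition).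

Where does the step lead? The step has a reaction energy that comes to -4.1 kcal/mol in electronic energy between the minima at the two ends of the path at B3LYP-D3(BJ)/def2-SVP in the gas phase. It also has a reaction energy that comes to -9.7 kcal/mol in electronic energy between the minima at the two ends of the path at ωB97M-V/def2-TZVP//B3LYP-D3(BJ)/def2-SVP in the gas phase. Its two sides have a reaction energy that comes to -14.3 kcal/mol in electronic energy between the separate, relaxed molecules of the two sides at ωB97M-V/def2-TZVP//B3LYP-D3(BJ)/def2-SVP in the gas phase. The blind forecast of -12.0 kcal/mol for the reaction energy in electronic energy between the separate, relaxed molecules of the two sides at ωB97M-V/def2-TZVP//B3LYP-D3(BJ)/def2-SVP in the gas phase proved 2.3 kcal/mol too high.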